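The reactant is an open-chain aldehyde whose formyl group hangs on a methyl-bearing stereocentre, and that stereocentre is joined to a methyl-substituted double bond ending in an amino-bearing carbon. The product is again an aldehyde, now with the formyl group on the carbon that carries the amino group.

`C/[C:9](=[CH:5]/N)[C@H:4](C)[CH:1]=O>>C/[C:9]([C@@H:5](N)[CH:1]=O)=[CH:4]/C`

As drawn, C1-C5 forms and C4-C1 breaks, and the reacting atoms make a ring of four atoms at the transition state.

Reactant end of the path, transition state, product end: in that order, the Wiberg orders (IAO basis, at B3LYP-D3(BJ)/def2-SVP) of the bonds that change: C1-C5 0.02, 0.33, 0.94; C4-C1 0.96, 0.35, 0.02; C4-C9 0.97, 1.22, 1.85; C9-C5 1.73, 1.19, 0.97.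

C4-C1 ties the formyl carbon to the methyl-bearing stereocentre of the reactant, and C1-C5 ties the same formyl carbon to the amino-bearing carbon of the product; in the calculation, at the transition state C4-C1, which breaks, has gone through 65% of its change in bond order, the most among the bonds that form or break, and C1-C5, which forms, through 34%, the least.

A synchronicity of 1 would mean that the bonds that form or break (C1-C5 and C4-C1) have all gone through the same share of their change in bond order at the transition state; it is 0.68, and the bonds that only change their order are not counted in it.

In the mode that belongs to the single imaginary frequency of 439i cm-1 at the transition state, C4-C1 has the largest share of the stretching of the two forming and breaking bonds: 58%.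

In e, and once more in the order reactant end of the path, transition state, product end, the labelled atoms bear these IAO charges, at B3LYP-D3(BJ)/def2-SVP: C1 0.27, 0.23, 0.27; C4 -0.15, -0.21, -0.13; C9 -0.07, 0.04, 0.00; C5 -0.04, -0.08, -0.05.

C9 is the methyl-bearing carbon that lies between the two ends of the migration, doubly bonded to the amino-bearing carbon in the reactant and to the methyl-bearing carbon C4 in the product, with no bond to the formyl group on either side. According to the computed charges, on the way to the transition state C9 has become more positive by 0.11 e: the largest such shift among the labelled atoms.

The Wiberg orders of an atom's own changing bonds, summed at the reactant end of the path, then at the transition state, then at the product end: C9 (C4-C9 and C9-C5): 2.70, 2.41, 2.82, with its lowest value at the transition state.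

For the passage of the formyl group from one end of the three-carbon unit to the other, the computed path shows a 55.2 kcal/mol barrier in electronic energy above the minimum at the reactant end of the path at ωB97M-V/def2-TZVP//B3LYP-D3(BJ)/def2-SVP in the gas phase.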